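`CO/[CH:1]=[CH:6]/[CH:3]=[CH2:8].C/[CH:9]=[CH:5]/C#N`

Let us put the bonds on the board: C8-C5 forms and C1-C9 forms, and these two new bonds join the diene `[CH2:8]=[CH:3]/[CH:6]=[CH:1]/OC` to the alkene `C/[CH:9]=[CH:5]/C#N`. Inside the diene, C8-C3 drops to a single bond and C6-C1 drops to a single bond, while C3-C6 rises to a double bond. In the alkene, C5-C9 drops to a single bond. With labels the whole step is `CO/[CH:1]=[CH:6]/[CH:3]=[CH2:8].C/[CH:9]=[CH:5]/C#N>>CO[C@@H:1]1[CH:6]=[CH:3][CH2:8][C@@H:5](C#N)[C@@H:9]1C`.

We read off where the groups stand. The methoxy group is on C1, the cyano group on C5, the methyl group on C9, and C8 is the methylene end of the diene. The product `CO[C@@H:1]1[CH:6]=[CH:3][CH2:8][C@@H:5](C#N)[C@@H:9]1C` is a cyclohexene with three stereocentres, at C1, C5 and C9. At the saddle point the reacting atoms form a ring of six atoms, and the arrangement located is the exo one.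

The saddle point and the minima on both sides were optimised at B3LYP-D3(BJ)/def2-SVP; the other levels are single points on those structures. What we want to know now is this: how high is the barrier at the level of the geometries, and how does the number differ at the other levels? A word on conventions before any energy: what follows is electronic energy at B3LYP-D3(BJ)/def2-SVP in the gas phase wherever nothing else is named, with each barrier counted from the separated molecules.

For the climb from diene and alkene the optimisation level yields a barrier in electronic energy above the separated molecules at B3LYP-D3(BJ)/def2-SVP in the gas phase that comes to 16.0 kcal/mol. The product side comes with a reaction energy of -37.4 kcal/mol in electronic energy between the separate, relaxed molecules of the two sides at B3LYP-D3(BJ)/def2-SVP in the gas phase.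

What remains when the dispersion term is left out? We then have a barrier in electronic energy above the separated molecules at B3LYP/def2-SVP//B3LYP-D3(BJ)/def2-SVP in the gas phase that comes to 26.6 kcal/mol, beside a reaction energy of -28.2 kcal/mol in electronic energy between the separate, relaxed molecules of the two sides at B3LYP/def2-SVP//B3LYP-D3(BJ)/def2-SVP in the gas phase. Put as a shift, at B3LYP-D3(BJ)/def2-SVP, in electronic energy, the D3(BJ) dispersion term lowers the barrier, counted from the separated molecules, by 10.6 kcal/mol.

Now we keep the dispersion term and change to the next level. Here we find a barrier in electronic energy above the separated molecules at PBE0-D3(BJ)/def2-SVP//B3LYP-D3(BJ)/def2-SVP in the gas phase that comes to 14.1 kcal/mol, and with it a reaction energy of -46.7 kcal/mol in electronic energy between the separate, relaxed molecules of the two sides at PBE0-D3(BJ)/def2-SVP//B3LYP-D3(BJ)/def2-SVP in the gas phase. Against the level of the geometries, going from B3LYP-D3(BJ)/def2-SVP to PBE0-D3(BJ)/def2-SVP//B3LYP-D3(BJ)/def2-SVP, in electronic energy in the gas phase, lowers the barrier, counted from the separated molecules, by 1.8 kcal/mol.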